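`C[C@H:3]([C:5](CC#N)=[O:7])[Si:9](C)(C)C>>C/[CH:3]=[C:5](\CC#N)[O:7][Si:9](C)(C)C`

`CC(=O)[C:5](=[O:7])[C@@H:3](C)[Si:9](C)(C)C>>CC(=O)/[C:5]([O:7][Si:9](C)(C)C)=[CH:3]\C`

Taken from left to right as drawn, the one reaction is a 1,3-shift of a silyl group from carbon to oxygen and so is the other.

Shared by the cyanomethyl member and the acetyl member: the labelled atoms C3, C5, O7 and Si9, and the bonds that change among them. On the left-hand side of each stands a ketone. C5 is the carbonyl carbon, double-bonded to O7, and C3, next to it, carries a methyl group, one hydrogen and the trimethylsilyl group, attached through Si9. On the right-hand side of each, C3 and C5 are joined by a carbon-carbon double bond, and O7, on C5, carries the trimethylsilyl group. New on the right: the Si9-O7 bond. Gone from the left: the Si9-C3 bond. C3-C5 rises to a double bond, and C5-O7 drops to a single bond.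

The one changed group is the other substituent on C5, and on both sides of both reactions it stands directly on that atom, whose bonds change. In the cyanomethyl member, a methylene carbon is attached to C5, with the cyano group on that methylene. In the acetyl member, the acetyl carbonyl carbon is attached to C5. Its left-hand side therefore has two carbonyl groups side by side, and its right-hand side has the acetyl carbonyl next to the C3-C5 double bond.

A reaction energy is, for both members, the difference between the reactant and the product, each at its lowest located minimum, left-hand side subtracted from right-hand side; neither the kind of energy nor the level changes: each number is an electronic reaction energy at B3LYP-D3(BJ)/def2-SVP; reaction energies are ranked with their signs, the more negative being the lower, and not ranked at 1.0 kcal/mol or less apart; the structures of reactants and products were optimised once, in the gas phase, and both media use them.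

The cyanomethyl member has a reaction energy of -9.4 kcal/mol in the gas phase, the acetyl member one of -10.6 kcal/mol: a difference of 1.2 kcal/mol, and the acetyl member lies lower.

In a conductor-like polarizable continuum model of toluene, -8.6 kcal/mol is computed as the reaction energy of the cyanomethyl member, -10.2 kcal/mol as that of the acetyl member; the difference comes to 1.6 kcal/mol, and the lower value belongs to the acetyl member.

The difference, the acetyl member's reaction energy less the cyanomethyl member's, is what a formal exchange would cost or give: the acetyl member's reaction forwards together with the cyanomethyl member's backwards.

On going from the gas phase to the conductor-like model of toluene the reaction energy of the cyanomethyl member shifts by +0.8 kcal/mol, the one of the acetyl member by +0.4 kcal/mol; that takes the difference from -1.2 kcal/mol to -1.6 kcal/mol: a change of 0.4 kcal/mol.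

For 196 pairs from 185 reactions of the class, one reaction energy shifts by 1.0 kcal/mol and a pair's difference by 0.2 kcal/mol (median sizes); in eight pairs out of ten the difference changes by 0.4 kcal/mol at most; 145 pairs can be ranked in the gas phase, and in the conductor-like model of toluene the ranking is unchanged in 143, reversed in none and lost, as too close, in 2; this pair is part of that count.

For one more pair from the class, take the difference in the conductor-like model of toluene to be its value in the gas phase: within 0.4 kcal/mol of that value eight times out of ten; of the 145 ranked pairs the ranking survives in 143; the 0.2 kcal/mol of a difference compares with 1.0 kcal/mol for a reaction energy on its own: at least double; the counts compare one setting with the other and give no verdict on the continuum model.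

The rule, applied to this pair, misses by 0.4 kcal/mol, within the 0.4 kcal/mol allowed; in the gas phase as in the conductor-like model of toluene, the lower reaction energy belongs to the acetyl member.

How often such an estimate holds was counted on some computed cases of the class; for further cases it may hold less often.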